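We put the step on the board: `C[C:8]([CH:3]=[CH2:4])=[CH2:6].C/[N:9]=[CH:2]/C1CC1>>C[C:8]1=[CH:3][CH2:4][N:9](C)[C@@H:2](C2CC2)[CH2:6]1`. The forecaster thought of the carbon-nitrogen double bond as unactivated, with only a cyclopropyl group on its carbon and a methyl group on its nitrogen. Before we follow that thought any further, we read what the board shows.

As drawn, from left to right, this step is a hetero-Diels-Alder reaction of a diene with a heterodienophile. Partner A is `[CH2:4]=[CH:3][C:8](=[CH2:6])C`, which bears C3, C4, C6 and C8, and partner B is `C/[N:9]=[CH:2]/C1CC1`, which bears C2 and N9. Two bonds form: C6-C2 is the new bond from the methylene end beside the methyl-bearing C8 to C2, and C4-N9 is the new bond from the other methylene end to N9. C8-C3 rises to a double bond, while C6-C8, C3-C4 and C2-N9 each drop to a single bond. The product holds a ring of six atoms, N9 among them.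

Now back to the forecaster. The forecaster reasoned that neither partner is strongly polarized toward the other. It expected a barrier above that of an activated carbon-nitrogen double bond, and it guessed a figure on those grounds. The forecaster argued that C2 should be the electrophilic end. It reasoned that the methyl group on C8 should make the neighbouring terminus C6 more nucleophilic. It expected C6-C2 to be the shorter forming bond at the transition state and C4-N9 the longer one, and it thought of nitrogen as the less willing partner. The forecaster reasoned that both forming bonds would still be long and that partner A would have only partly flattened. It concluded that the transition state would be central.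

We leave the reasoning there and turn to the calculation. Before any energy goes on the board, we fix one convention: unless the sentence names something else, read every energy as electronic energy at ωB97M-V/def2-TZVP on geometries from B3LYP-D3(BJ)/def2-SVP in the gas phase and every barrier as measured from the separated molecules. A word on the path itself: the path runs in one stage. We start with the frontier orbitals, where the gap from the HOMO of partner B to the LUMO of partner A at B3LYP-D3(BJ)/def2-SVP, 5.9 eV, is smaller than the gap from the HOMO of partner A to the LUMO of partner B at B3LYP-D3(BJ)/def2-SVP, 6.5 eV.

How high is the climb? One answer on the board is a barrier of 21.9 kcal/mol at B3LYP-D3(BJ)/def2-SVP in the gas phase, in electronic energy, above the separated molecules. What does bending the partners cost on the way up? The 27.1 kcal/mol of electronic energy to distort partner A, the 11.0 kcal/mol of electronic energy to distort partner B and the electronic interaction energy of -16.2 kcal/mol between them add up to the barrier of 21.9 kcal/mol in electronic energy above the separated molecules at B3LYP-D3(BJ)/def2-SVP in the gas phase. The second figure for the climb is a barrier of 27.9 kcal/mol at ωB97M-V/def2-TZVP//B3LYP-D3(BJ)/def2-SVP in the gas phase, in electronic energy, above the separated molecules. The blind forecast of 27.0 kcal/mol for the barrier in electronic energy above the separated molecules at ωB97M-V/def2-TZVP//B3LYP-D3(BJ)/def2-SVP in the gas phase lies 0.9 kcal/mol under the calculated value and counts as a hit. Across the whole step, the calculation gives a reaction energy of -33.1 kcal/mol at ωB97M-V/def2-TZVP//B3LYP-D3(BJ)/def2-SVP in the gas phase, in electronic energy, between the separate, relaxed molecules of the two sides.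

We go back to the saddle point and look at its shape. The transition state here is endo, with cyclopropyl as the reference group, and its reacting atoms form a ring of six atoms. On the carbon side, the optimised structure has C6-C2 at 2.22 Å at the transition state. The forecast of 2.18 Å for C6-C2 is 0.04 Å shorter than the calculated value and counts as a hit. On the nitrogen side we find C4-N9 at 2.02 Å. The forecast of 2.45 Å for C4-N9 is 0.43 Å longer than the calculated value. The guess that C6-C2 would be the shorter forming bond and C4-N9 the longer one does not hold. For comparison we write beside them C6-C2 at 1.54 Å at the product end of the path and C4-N9 at 1.46 Å.

Charges are IAO charges and bond orders are Wiberg bond orders in the IAO basis, at B3LYP-D3(BJ)/def2-SVP. With that settled, we ask what the bonds have become at the saddle point. Of the two new bonds, the bond order of C6-C2 at the transition state, 0.37, is smaller than that of C4-N9, 0.45. In the frame of partner A we read a C8-C3 bond order of 1.38 at the transition state, a C6-C8 bond order of 1.43 and a C3-C4 bond order of 1.44. In partner B we read a C2-N9 bond order of 1.48. C6-C2 stands at 37% of its change in bond order, and C4-N9 stands at 44% of its change in bond order. The two forming bonds have made 41% of their change in bond order on average. The blind forecast that the transition state would be central holds: the transition state is central.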